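Question: which bonds does the step `C[c:11]1[n:8][n:6][cH:4][n:5][n:9]1.C[C:7]#[CH:3]>>C[C@@:11]12[N:8]=[N:6][C@@H:4]([N:5]=[N:9]1)[CH:3]=[C:7]2C` change, and how high is its barrier?

In `C[c:11]1[n:8][n:6][cH:4][n:5][n:9]1`, a six-membered ring of four nitrogens and two carbons, C11 carries a methyl group and C4 carries a hydrogen. N8 and N6 link these two carbons on one side of the ring, N9 and N5 on the other. In `[CH:3]#[C:7]C`, C7 of the triple bond carries a methyl group and C3 carries a hydrogen.

As drawn, from left to right, this step is a Diels-Alder reaction of an azine with an alkyne.

Two bonds form: C11-C7 joins the two methyl-bearing carbons, and C4-C3 joins the two hydrogen-bearing carbons. C7-C3 drops from a triple to a double bond. The ring bonds C11-N8, C11-N9, N6-C4 and N5-C4 drop to single bonds, while N8-N6 and N9-N5 rise to double bonds. New in `C[C:7]1=[CH:3][C@H:4]2[N:6]=[N:8][C@:11]1(C)[N:9]=[N:5]2` is a bicyclic frame: three two-atom bridges, each with a double bond, span C11 and C4, and each of these two carbons now has four single bonds, C11 one to its methyl group and C4 one to its hydrogen.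

Measured from the separated molecules, the two barriers share one level, B3LYP-D3(BJ)/def2-SVP in the gas phase, which also gave geometries and harmonic frequencies; in this class two molecules meet at the saddle point. Zero-point energy is what a molecule's vibrations keep at absolute zero; a barrier takes in its change from starting point to saddle point. This step's barrier is 15.3 kcal/mol in electronic energy and 16.8 kcal/mol with zero-point energy: a correction of +1.5 kcal/mol. +1.1 kcal/mol is the median correction over 182 of the class's steps, and +0.8 kcal/mol to +1.5 kcal/mol holds four in five of them; the step told here lies at the upper end of that range. To estimate a further step of this class, add 1.1 kcal/mol to its electronic barrier and expect to be within 0.4 kcal/mol, as for at least four in five counted steps. Applied here the rule yields 16.4 kcal/mol, the calculation 16.8 kcal/mol; that leaves 0.4 kcal/mol, which is inside the margin.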